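`c1coc([C@H:2]2[CH:8]=[CH:7][CH2:5]2)n1`

An oxazole ring, joined through the carbon between its oxygen and its nitrogen, sits on C2 in the reaction as drawn: `c1coc([C@H:2]2[CH:8]=[CH:7][CH2:5]2)n1>>c1coc(/[CH:2]=[CH:8]/[CH:7]=[CH2:5])n1`. The step drawn here, read from left to right, is an electrocyclic ring opening of a cyclobutene.

What else do you find on the reacting atoms? Hydrogen alone: C2 bears one hydrogen beside the oxazole ring, C8 and C7 bear one each, and C5 bears two, as a methylene group. The oxazole ring is therefore the one substituent, and C2 is the one atom that carries it.

Now trace the cyclobutene on the left. Its four-membered ring runs from C2 to C8, on to C7, on to C5 and back to C2. The double bond of the ring lies between C8 and C7, and the other three ring bonds are single. C2 has four single bonds and is drawn as a stereocentre, the one stereocentre in the molecule.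

Which bonds change? Compare the two drawings and you find that no new connection appears: every pair of atoms bonded on the right is already bonded on the left. One bond breaks, C2-C5, the ring bond between the carbon with the oxazole ring and the methylene carbon. C2-C8 rises to a double bond, C7-C5 rises to a double bond, and C8-C7 drops to a single bond. None of the bonds inside the oxazole ring changes.

What is new on the right? The four carbons now form an open chain, a diene. C2 bears its hydrogen and the oxazole ring directly on a double bond, drawn trans, with the oxazole ring and C7 on opposite sides, and C5 is the methylene end of the chain.

B3LYP-D3(BJ)/def2-SVP for energies, geometries and harmonic frequencies alike, an ideal gas at 298.15 K and 1 atm; in this class one molecule passes through the saddle point, and barriers count from the reactant at its lowest located minimum. The Gibbs free energy of activation is the electronic barrier plus the changes in zero-point energy and thermal enthalpy, plus the entropy term, which is minus the temperature times the change in entropy. A correction of -1.4 kcal/mol leads from 27.9 kcal/mol in electronic energy to 26.5 kcal/mol in free energy. In the 208 reactions counted for this class the median correction is -1.8 kcal/mol, four in five from -2.5 kcal/mol to -1.3 kcal/mol; here it lies inside that range. For a further reaction of the class: its electronic barrier less 1.8 kcal/mol, margin 0.7 kcal/mol: enough in at least four of five counted reactions. 27.9 kcal/mol less 1.8 kcal/mol leaves 26.1 kcal/mol; computed: 26.5 kcal/mol; the gap, 0.4 kcal/mol, lies inside the margin.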